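Student: How high is the barrier of this step, and how much does the number depend on the level of theory?

Tutor: Start with the bonds that have to be made in `C/[N+:7]([O-:3])=[CH:5]/c1ccccc1Cl.C[C:1]#[C:6]CO>>C[N:7]1[O:3][C:1](C)=[C:6](CO)[C@H:5]1c1ccccc1Cl`: C5-C6 and O3-C1. Nothing drawn breaks outright. C5-N7 drops to a single bond, and C6-C1, drawn triple in the reactant, stands as a double bond in the product. The ring of the product holds five atoms: N7, O3, C1, C6 and C5. In that ring N7 keeps its methyl group, C5 carries the chlorinated aryl ring, C1 a methyl group and C6 the hydroxymethyl group. The step drawn here, read from left to right, is a 1,3-dipolar cycloaddition of a nitrone to an alkyne.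

The saddle point and the minima on both sides were optimised at B3LYP-D3(BJ)/def2-SVP, and each other level here is a single point on those geometries. At the saddle point the reacting atoms form a ring of five atoms. So there are two things to ask. How high is the barrier at each level? And how far does each value lie from the value at the level of the optimisation?

Energies are given in electronic energy at B3LYP-D3(BJ)/def2-SVP in the gas phase and a barrier is counted from the separated molecules, unless something else is named. For the optimisation's own level, the calculation arrives at a barrier that comes to 9.6 kcal/mol in electronic energy above the separated molecules at B3LYP-D3(BJ)/def2-SVP in the gas phase. The first single point to look at yields a barrier that comes to 19.8 kcal/mol in electronic energy above the separated molecules at B3LYP/6-31G(d)//B3LYP-D3(BJ)/def2-SVP in the gas phase. Next in line, with the basis set of the optimisation, comes a barrier that comes to 8.7 kcal/mol in electronic energy above the separated molecules at PBE0-D3(BJ)/def2-SVP//B3LYP-D3(BJ)/def2-SVP in the gas phase. The third single point gives a barrier that comes to 16.6 kcal/mol in electronic energy above the separated molecules at M06-2X/def2-TZVP//B3LYP-D3(BJ)/def2-SVP in the gas phase.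

Now the whole step, from the separated molecules to the product: how much energy comes free at each level? The optimisation's own level has a reaction energy that comes to -47.7 kcal/mol in electronic energy between the separate, relaxed molecules of the two sides at B3LYP-D3(BJ)/def2-SVP in the gas phase. The first single point brings a reaction energy that comes to -38.2 kcal/mol in electronic energy between the separate, relaxed molecules of the two sides at B3LYP/6-31G(d)//B3LYP-D3(BJ)/def2-SVP in the gas phase. The second has a reaction energy that comes to -54.6 kcal/mol in electronic energy between the separate, relaxed molecules of the two sides at PBE0-D3(BJ)/def2-SVP//B3LYP-D3(BJ)/def2-SVP in the gas phase. The third brings a reaction energy that comes to -46.6 kcal/mol in electronic energy between the separate, relaxed molecules of the two sides at M06-2X/def2-TZVP//B3LYP-D3(BJ)/def2-SVP in the gas phase.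

That leaves your second question, so take the barriers again, one single point at a time and in the same order. With B3LYP-D3(BJ)/def2-SVP as the reference, B3LYP/6-31G(d)//B3LYP-D3(BJ)/def2-SVP gives a barrier, counted from the separated molecules, that is 10.2 kcal/mol higher, in electronic energy in the gas phase. Then comes the level that shares its basis set with the optimisation: with B3LYP-D3(BJ)/def2-SVP as the reference, PBE0-D3(BJ)/def2-SVP//B3LYP-D3(BJ)/def2-SVP moves the barrier, counted from the separated molecules, by no more than 0.9 kcal/mol, in electronic energy in the gas phase: the two values count as about the same. For the third single point, the answer is this: with B3LYP-D3(BJ)/def2-SVP as the reference, M06-2X/def2-TZVP//B3LYP-D3(BJ)/def2-SVP gives a barrier, counted from the separated molecules, that is 7.0 kcal/mol higher, in electronic energy in the gas phase.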